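Drawn as `C1C[N+:3]([O-:2])=[CH:5]C1.Fc1ccc([C:7](c2ccccc2)=[S:4])cc1>>Fc1ccc([C@:7]2(c3ccccc3)[O:2][N:3]3CCC[C@H:5]3[S:4]2)cc1`, the step has to make two bonds, C5-S4 and O2-C7. As drawn, no bond breaks outright; C5-N3 drops to a single bond, and S4-C7 drops to a single bond. As drawn, from left to right, this step is a 1,3-dipolar cycloaddition of a nitrone to a thiocarbonyl group. The other way round in which these two partners could join is not computed here, so this calculation says nothing on which way round is preferred.

Who brings which atoms? Here partner A is `[O-:2][N+:3]1=[CH:5]CCC1`, which bears O2, N3 and C5, and partner B is `Fc1ccc([C:7](=[S:4])c2ccccc2)cc1`, which bears S4 and C7. Partner A is a five-membered ring. C5 bears one hydrogen, and C7 bears a phenyl ring and a fluorophenyl ring. The new bonds close a ring through O2, N3, C5, S4 and C7. What do these bonds look like at the saddle point, and which partner gives electrons?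

The saddle point carries a single imaginary frequency of 220i cm-1, and the optimised structure has lengths of 2.23 Å for C5-S4 and 2.10 Å for O2-C7 at the transition state.

To gauge the bonds, the bond orders are of Wiberg's kind, in the IAO basis and the charges are IAO charges, at B3LYP-D3(BJ)/def2-SVP. The bond order of C5-S4 at the transition state, 0.50, is larger than that of O2-C7, 0.35. How far has each come? C5-S4 stands at 53% of its change in bond order at the transition state, and O2-C7 stands at 36% of its change in bond order. At the transition state, C5-S4 is further along than O2-C7. Where does the structure lie between the two ends? On average the two forming bonds stand at 45% of their change in bond order at the transition state, and the saddle point is central.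

What of the bonds that lose order? The structure has a C5-N3 bond order of 1.29 at the transition state, an S4-C7 bond order of 1.33 and an O2-N3 bond order of 1.21.

Which way do the electrons go? Partner A has given up 0.08 e of charge at the transition state, and partner B has taken up 0.08 e of charge at the transition state.

Energies come next, and energies are given in electronic energy at ωB97M-V/def2-TZVP//B3LYP-D3(BJ)/def2-SVP in the gas phase, unless something else is named, and a barrier is counted from the complex of the two partners. Which pairing of filled and empty orbitals lies closer? The gap from the HOMO of partner B to the LUMO of partner A at B3LYP-D3(BJ)/def2-SVP, 5.5 eV, is larger than the gap from the HOMO of partner A to the LUMO of partner B at B3LYP-D3(BJ)/def2-SVP, 3.1 eV.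

What does it cost to bend each partner into shape? The electronic distortion energy of partner B at B3LYP-D3(BJ)/def2-SVP in the gas phase, 7.3 kcal/mol, is smaller than that of partner A, 13.7 kcal/mol. Set against this stands an electronic interaction energy of -26.2 kcal/mol between the two distorted partners at the transition state at B3LYP-D3(BJ)/def2-SVP in the gas phase.

How high is the barrier? The calculation gives a barrier of 9.8 kcal/mol in electronic energy above the complex of the two partners at ωB97M-V/def2-TZVP//B3LYP-D3(BJ)/def2-SVP in the gas phase.

Where does the step end? The path closes with a reaction energy in electronic energy between the minima at the two ends of the path at ωB97M-V/def2-TZVP//B3LYP-D3(BJ)/def2-SVP in the gas phase that comes to -14.4 kcal/mol.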